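`C=[C:7](O)/[C:1](N)=[N:5]/C>>C=[C:7](O)[N:5](C)[C-:1]=[NH2+]` is the first reaction, and `C[n:9]1cc[cH:8][cH:3]1>>C[N:9]1[CH+]C=[C-:8][CH2:3]1` is the second reaction. They share no molecule, and each is taken whole in its turn.

What goes into the first reaction is `C=[C:7](O)/[C:1](N)=[N:5]/C`, an open chain with two double bonds. C1 is the carbon of an amidine: it bears an amino group, it is doubly bonded to N5, and N5 carries a methyl group. The third neighbour of C1 is C7. C7 is the carbon of an enol: it bears a hydroxyl group and is doubly bonded to a terminal methylene group.

One bond breaks and one forms. C1-C7 breaks and C7-N5 forms: the enol carbon leaves the amidine carbon and settles on the nitrogen next to it. C1-N5, drawn double at the start, drops to a single bond. At the saddle point the reacting atoms C1, N5 and C7 form a ring of three atoms.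

What is there at the end is `C=[C:7](O)[N:5](C)[C-:1]=[NH2+]`. N5 now has three substituents: its methyl group, the enol carbon C7 and C1. C1 has two neighbours left, N5 and the nitrogen of the former amino group. It is drawn with a negative charge and a double bond to that nitrogen, which is drawn with a positive charge and still holds its two hydrogens. The enol part, with its hydroxyl group and its methylene group, comes through untouched.

Every hydrogen sits at the end on the atom where it began. The drawing has two bonds to hydrogen on the methylene group, one on the hydroxyl group, two on the amino group and three on the methyl group, eight in all.

The level is ωB97M-V/def2-TZVP on geometries from B3LYP-D3(BJ)/def2-SVP in the gas phase throughout; each barrier is counted from the minimum at the reactant end of the path. Zero-point and thermal terms come from a frequency calculation at B3LYP-D3(BJ)/def2-SVP, at 298.15 K. From electronic energy to free energy, the first reaction's barrier in kcal/mol reads 75.2 (electronic energy), 72.7 (zero-point energy added), 72.6 (enthalpy), 73.1 (free energy, harmonic, 1 atm), 72.9 (free energy, low modes after Grimme, 1 M).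

The second reaction starts from `C[n:9]1cc[cH:8][cH:3]1`. It is a pyrrole, a ring of five atoms, four carbons and one nitrogen, with a methyl group on the nitrogen. N9 is that nitrogen. C3 is a ring carbon next to N9, and C8 is the other ring neighbour of C3. Each of the four ring carbons bears one hydrogen, and H8 is the one on C8. With the three hydrogens of the methyl group, the drawing has seven bonds to hydrogen.

Here too one bond breaks and one forms. C8-H8 breaks and C3-H8 forms: the hydrogen goes from one ring carbon to its neighbour. At the saddle point C3, C8 and H8 form a ring of three atoms, and N9 stands outside that ring.

The product is `C[N:9]1[CH+]C=[C-:8][CH2:3]1`. The ring of five is still closed, and the methyl group still sits on the nitrogen. C3 now holds two hydrogens and has four single bonds. C8 holds none: it is drawn with a negative charge and a double bond to the ring carbon on its other side. The remaining ring carbon, the second neighbour of N9, is drawn with a positive charge.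

From electronic energy to free energy, the second reaction's barrier in kcal/mol reads 73.6 (electronic energy), 70.4 (zero-point energy added), 70.4 (enthalpy), 70.0 (free energy, harmonic, 1 atm), 70.3 (free energy, low modes after Grimme, 1 M). A move of the standard state from 1 atm to 1 M changes neither free-energy barrier: one species goes in and one saddle point comes out in each reaction. What is left of the last step once the standard state is set aside, about -0.2 in the first reaction and about +0.2 kcal/mol in the second, is the low modes' treatment after Grimme.

Set side by side, in the second reaction a hydrogen is among the atoms whose bonds form or break, in the first reaction none is; both start from one molecule and end as one.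

The drawings show further likenesses. Each reaction passes one group from an atom to the atom next to it, each goes through a ring of three atoms at the saddle point, and each ends in a structure drawn with one positive and one negative charge, the negative one on a carbon with two neighbours. They differ in much else. The first reaction's molecule is an open chain with one oxygen and two nitrogens; the second reaction's molecule is a ring with one nitrogen. In the chain the group that moves is a carbon with all its substituents, and it goes from carbon to nitrogen. In the ring it is a single hydrogen, and it goes from carbon to carbon.

Among computed carbon shifts through a ring of three, the first reaction's zero-point step, -2.5 kcal/mol, lies between the first and the last tenth of the 665 reactions from one molecule with no hydrogen among the atoms whose bonds form or break, whose changing bonds close a ring of three: median -1.8, first and last tenth -2.6 and -1.0 kcal/mol. For the hydrogen shift along the ring, -3.2 kcal/mol is the second reaction's zero-point step; the 830 reactions from one molecule, where a hydrogen goes from carbon to carbon, have a median of -3.7, with the first tenth at -5.2 and the last at -2.7 kcal/mol: it lies between the two tenths.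

With the chain and the ring next to each other, zero-point energy shifts the second reaction's barrier by -3.2 and the first reaction's by -2.5 kcal/mol; 0.7 kcal/mol lies between the two steps, and the lower one is the second reaction's. Bonds to hydrogen were counted off both drawings, and the first reaction has eight modes above 2,500 cm-1 in the reactant and eight at the saddle point; the second has seven and six; in both the first count equals the number of bonds to hydrogen atoms. Where the pyrrole gives up a bond to hydrogen and the chain keeps all of its own, of the two zero-point steps the modes above 2,500 cm-1 give +0.6 in the first reaction and -4.8 kcal/mol in the second, 5.4 kcal/mol apart, the lower in the second reaction; all other modes together give -3.1 in the first and +1.6 kcal/mol in the second. Hydrogen moves in the ring and stays put in the chain: the zero-point step is the lower where a hydrogen is among the atoms whose bonds form or break, as in 79 of 100 pairs of this kind. The modes above 2,500 cm-1 are the stretches of the bonds to hydrogen; in the second reaction the hydrogen whose bond breaks has no such stretch at the saddle point, and that stretch's zero-point energy comes off the barrier.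

Taking the chain and the ring whole, the first reaction's barrier less the second's is +1.6 kcal/mol in electronic energy and +2.6 kcal/mol in free energy (low modes after Grimme, 1 M): the gap moves by no more than 1.0 kcal/mol.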